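`C[C:5](C(=[OH+])/[CH:1]=[CH:8]/Cl)=[CH2:3]`

Three of the bonds that change concern you in this step, C3-C8, C3-C5 and C1-C8, and you can read all three off the reaction as drawn: `C[C:5](C(=[OH+])/[CH:1]=[CH:8]/Cl)=[CH2:3]>>C[C+:5]1C(O)=[CH:1][C@H:8](Cl)[CH2:3]1`. As drawn, from left to right, this step is a Nazarov cyclisation.

What do you have on the left? You have an open chain with a protonated carbonyl group in its middle: the carbonyl carbon carries an oxygen, and that oxygen has a hydrogen and the formal positive charge. On one side of the carbonyl carbon stands C5, on the other side C1. C5 bears a methyl group and is doubly bonded to C3, a methylene end with two hydrogens. C1 bears one hydrogen and is doubly bonded to C8, and C8 bears one hydrogen and a chlorine atom. The two ends of the chain are therefore C3 and C8: a bare methylene carbon at one end, a carbon with chlorine on it at the other.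

What has to happen? C3 and C8 have no bond between them on the left and have one on the right: C3-C8 forms, the one new bond of the step. C3-C5 drops to a single bond. C1-C8 drops to a single bond. Nothing breaks outright, and every atom keeps its neighbours from the left.

And what do you have on the right? The product holds a ring of five carbons. Walk round it: C5, the carbon that held the carbonyl oxygen, C1, C8, C3, and back to C5. The oxygen is now a hydroxyl group, and the carbon that bears it is doubly bonded to C1. Where has the formal positive charge gone? It stands on C5, which keeps its methyl group and has three carbon neighbours and no hydrogen. C3 is now a ring methylene between C5 and C8. C8 keeps its chlorine and its hydrogen, and with C1 and C3 as its other neighbours it is a stereocentre, drawn with one definite configuration.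

So what do the reacting atoms bear? Chlorine stands on C8, the methyl group on C5, hydrogens alone on C3 and C1, and the oxygen-bearing carbon stands next to both C5 and C1.

Energies are electronic, at B3LYP-D3(BJ)/def2-SVP in the gas phase, counted from the minimum at the reactant end of the path; how far a bond has come means the share made of its change in Wiberg bond order between the path's two ends. The barrier comes to 15.6 kcal/mol, the reaction energy to -4.3 kcal/mol. At the saddle point C3-C8 measures 2.10 Å (bond order 0.44). The 134 steps of its class, computed alike, have a median of 40% for how far the forming bond has come at the saddle point, and eight of ten lie between 33% and 50%; here it is 42%: this step lies inside that span. Cut in two at their median reaction energy, -5.8 kcal/mol, these steps part so: the half with the lower reaction energies has its saddle points at a median of 36%, the other half at 46%: in this class the bonds have come less far at the saddle points of the steps with the lower reaction energies; this step is of the half with the higher reaction energies. Three classes computed alike, in the order of their median reaction energies, each with that median and with the median of how far the bonds have come at its saddle points: 154 steps of the kind a 1,3-dipolar cycloaddition of an azide to an alkyne: -66.5 kcal/mol, 22%; 470 steps of the kind a 1,3-dipolar cycloaddition of an azide to an alkene: -20.4 kcal/mol, 35%; this step's own class, 134 steps: -5.8 kcal/mol, 40%. Within 10 points of the median of this step's class: there lie eight of ten or more of its steps, and so much a next step of the class has to allow for; less far the lower that next step's reaction energy.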